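The ethoxycarbonyl member: `CCOC(=O)[N-:4]/[N+:7](C)=[N:3]/C.C[CH:8]=[CH2:9]>>CCOC(=O)[N:4]1[N:7](C)[N:3](C)[CH2:9][C@@H:8]1C`. The (methoxycarbonyl)methyl member: `COC(=O)C[N-:4]/[N+:7](C)=[N:3]/C.C[CH:8]=[CH2:9]>>COC(=O)C[N:4]1[N:7](C)[N:3](C)[CH2:9][C@@H:8]1C`. Taken from left to right as drawn, the one reaction is a 1,3-dipolar cycloaddition of an azimine to an alkene and so is the other.

Both reactions share the alkene, propene, whose C8 bears the methyl group and whose C9 is the terminal methylene carbon, and the three-nitrogen chain N4, N7, N3 of the azimine on the left-hand side. In that chain N4 carries a formal negative charge, N7 a formal positive charge and a methyl group, and N3 a methyl group, with a double bond between N3 and N7. The right-hand side of each reaction is one neutral molecule holding a saturated ring of five atoms, N4, N7, N3, C9 and C8, with the methyl group of the alkene on C8, which is drawn with a defined configuration. The right-hand side has two bonds that the left-hand side lacks: N3-C9 and N4-C8 form. No bond is gone entirely: N3-N7 drops to a single bond, C9-C8 drops to a single bond, and the formal charges vanish. The one changed group sits on N4, an atom whose bonds change, on both sides of the reaction. In the ethoxycarbonyl member N4 carries the ethoxycarbonyl group, attached directly through its carbonyl carbon. In the (methoxycarbonyl)methyl member N4 carries the (methoxycarbonyl)methyl group, attached through a methylene carbon, which places the ester carbonyl carbon one atom further off.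

What is compared throughout is the electronic reaction energy at B3LYP-D3(BJ)/def2-SVP; in the solvent model no structure is relaxed again: reactants and products stand as optimised in the gas phase; lower means further towards the negative; at 1.0 kcal/mol or less apart, two reaction energies are too close to call; a reaction energy is, for both members, the difference between the separate, relaxed molecules of the two sides, left-hand side subtracted from right-hand side. Taken in the gas phase, the reaction energy is -48.2 kcal/mol in the ethoxycarbonyl member's case and -32.5 kcal/mol in the (methoxycarbonyl)methyl member's: the ethoxycarbonyl member is lower in reaction energy by 15.7 kcal/mol. The reaction energies in a conductor-like polarizable continuum model of toluene are -45.6 kcal/mol (the ethoxycarbonyl member) and -30.3 kcal/mol (the (methoxycarbonyl)methyl member); the two differ by 15.3 kcal/mol, with the ethoxycarbonyl member the lower. Run the (methoxycarbonyl)methyl member's reaction forwards and the ethoxycarbonyl member's backwards, on paper: the energy of that exchange is the (methoxycarbonyl)methyl member's reaction energy less the ethoxycarbonyl member's. As the medium changes, the ethoxycarbonyl member's reaction energy shifts by +2.6 kcal/mol, the (methoxycarbonyl)methyl member's by +2.2 kcal/mol; that takes the difference from +15.7 kcal/mol to +15.3 kcal/mol: a change of 0.4 kcal/mol. For 289 pairs from 214 reactions of the class, a pair's difference changes by a median of 0.5 kcal/mol, against 3.3 kcal/mol for a reaction energy alone, both as sizes; in eight pairs out of ten the change is 0.9 kcal/mol or less; a lower member is named in the gas phase in 224 pairs; in the conductor-like model of toluene that member stays lower in 207, gives way in none, and the call is too close in 17; that count includes this pair. Given a further pair from this class, the difference in the conductor-like model of toluene can be put equal to the one in the gas phase, a rule that is off by 0.9 kcal/mol or less eight times out of ten; in 207 of the 224 ranked pairs the lower member stays the same; the 0.5 kcal/mol of a difference compares with 3.3 kcal/mol for a reaction energy on its own: at least double; what is measured is the change of medium, not the error of the continuum model. In this pair the difference changes by 0.4 kcal/mol, within the rule's 0.9 kcal/mol; and the ethoxycarbonyl member keeps the lower reaction energy from the gas phase to the conductor-like model of toluene.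

How often such an estimate holds was counted on some computed cases of the class; for further cases it may hold less often.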